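`CC[CH:7]=[C:2]=O.COC(=O)OC[CH:4]=[O:9]>>CC[C@@H:7]1[C:2](=O)[O:9][C@@H:4]1COC(=O)OC`

`O=[C:2]=[CH:7]F.COC(=O)OC[CH:4]=[O:9]>>COC(=O)OC[C@@H:4]1[C@H:7](F)[C:2](=O)[O:9]1`

Taken from left to right as drawn, the one reaction is a [2+2] cycloaddition of a ketene with a carbonyl compound to a beta-lactone and so is the other.

Both reactions take the same aldehyde on the left-hand side, with its carbonyl carbon C4 double-bonded to O9 and a methyl carbonate group joined to C4 through one methylene carbon. Its partner on that side is in both cases a ketene, with C7 double-bonded to C2. The right-hand side of each reaction is a single molecule, a beta-lactone with a four-membered ring. Its ring atoms are C7, C2, O9 and C4. The right-hand side has two bonds that the left-hand side has not: C7-C4 forms, and C2-O9 forms. C7-C2 drops to a single bond, and C4-O9 drops to a single bond. The one group that is changed sits on C7. In the ethyl member it is an ethyl group, and in the fluoro member it is a fluorine atom. On the left-hand side it stands on the ketene carbon C7, and on the right-hand side on the ring carbon C7, now bonded to C2 and C4: on an atom whose bonds change, on each side.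

The four reaction energies are electronic energies, computed at B3LYP-D3(BJ)/def2-SVP; two reaction energies within 1.0 kcal/mol of each other are too close to call; otherwise the more negative one is named as the lower; in the solvent model no structure is relaxed again: reactants and products stand as optimised in the gas phase; for both members the reaction energy is taken between the separate, relaxed molecules of the two sides, right-hand side less left-hand side.

Taken in the gas phase, the reaction energy is -35.5 kcal/mol in the ethyl member's case and -44.8 kcal/mol in the fluoro member's: the fluoro member is lower in reaction energy by 9.3 kcal/mol.

In a conductor-like polarizable continuum model of toluene the reaction energy of the ethyl member is -35.2 kcal/mol and that of the fluoro member -44.6 kcal/mol; the difference comes to 9.4 kcal/mol, and the lower value belongs to the fluoro member.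

Subtracting the ethyl member's reaction energy from the fluoro member's gives the energy of a formal exchange: the fluoro member's reaction forwards, the ethyl member's backwards.

The shifts from the gas phase to the conductor-like model of toluene are +0.3 kcal/mol (the ethyl member) and +0.2 kcal/mol (the fluoro member); that takes the difference from -9.3 kcal/mol to -9.4 kcal/mol: a change of 0.1 kcal/mol.

The count for this class covers 461 pairs built from 357 reactions: this change of medium shifts a reaction energy by 0.2 kcal/mol and the difference within a pair by 0.2 kcal/mol, median sizes; in eight pairs out of ten the difference changes by at most 0.4 kcal/mol; of 393 pairs with a lower member in the gas phase, that member is still the lower in the conductor-like model of toluene in 387, the other one in none, and the call is too close in 6; this pair is part of that count.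

Given a further pair from this class, take the difference as it stands in the gas phase and use that value in the conductor-like model of toluene: eight pairs out of ten stay within 0.4 kcal/mol; the ranking is kept in 387 of 393 ranked pairs; in this class one reaction energy alone shifts no more than a difference changes: 0.2 kcal/mol against 0.2 kcal/mol in the median; the counts compare one setting with the other and give no verdict on the continuum model.

This pair's own difference changes by 0.1 kcal/mol between the two settings, within the rule's 0.4 kcal/mol; in the gas phase as in the conductor-like model of toluene, the lower reaction energy belongs to the fluoro member.

How often such an estimate holds was counted on some computed cases of the class; for further cases it may hold less often.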